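`COC(=O)Oc1cc[c:6]([O:4]/[CH:7]=[N:8]/C)nc1`

Trust only the drawing to begin with. C6 is a carbon of a pyridine ring, right beside the ring nitrogen, and it carries O4. O4 leads on to C7, which bears one hydrogen and a double bond to N8. N8 carries a methyl group. Across the ring from C6 sits a methyl carbonate group. The whole step as drawn is `COC(=O)Oc1cc[c:6]([O:4]/[CH:7]=[N:8]/C)nc1>>COC(=O)Oc1cc[c:6]([N:8](C)[CH:7]=[O:4])nc1`. The step drawn here, read from left to right, is a Chapman rearrangement.

Nothing leaves the molecule, and the drawing holds no other reagent. C6-N8 forms and C6-O4 breaks. O4-C7 rises to a double bond, and C7-N8 drops to a single bond.

From these structures one would expect N8 to attack C6 with its lone pair. The forecaster reasoned that C6 would welcome a nucleophile beside the ring nitrogen. It reasoned that N8 would add first and that O4 would leave only afterwards. C6-N8 should therefore change before C6-O4 along the path. The forecaster expected two stages on the path, addition and then ejection of O4. The forecaster judged that the tight arrangement of C6, O4, C7 and N8 would cost energy. It argued that the disturbed ring would add to that cost, while the ring nitrogen should lower it. The forecaster reasoned that the driving force of the amide carbonyl would pull the saddle toward the start. The nitrogen's approach to carbon should push it the other way, so the saddle should lie roughly midway.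

What is being counted, and against what? Unless the sentence names something else, read every energy as electronic energy at B3LYP-D3(BJ)/def2-SVP in the gas phase and every barrier as measured from the minimum at the reactant end of the path. And what is a bond order here? By bond order is meant the Wiberg bond order in the IAO basis.

Where do C6-N8 and C6-O4 stand at the first point worth checking? The point at 26% of the stretch of the path in which the bonds change has an electronic energy at B3LYP-D3(BJ)/def2-SVP in the gas phase of 36.5 kcal/mol above the minimum at the reactant end of the path, with 1.94 Å for C6-N8 (bond order 0.32), 1.61 Å for C6-O4 (0.69).

Where does the transition state lie? The transition state lies at 36% of the stretch of the path in which the bonds change. On the place of the saddle, the blind forecast that the transition state would be central holds: early or late is judged here by the bond orders: on average the two forming and breaking bonds have come 45% of their way at the transition state (early under 40%, late over 60%), which makes it central; the place on the way, in per cent of the stretch, is a second measure.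

How high is the climb to it? The calculation offers a barrier that comes to 40.6 kcal/mol in electronic energy above the minimum at the reactant end of the path at ωB97M-V/def2-TZVP//B3LYP-D3(BJ)/def2-SVP in the gas phase. Beside it stands a barrier that comes to 39.3 kcal/mol in electronic energy above the minimum at the reactant end of the path at B3LYP-D3(BJ)/def2-SVP in the gas phase. The blind forecast of 31.0 kcal/mol for the barrier in electronic energy above the minimum at the reactant end of the path at B3LYP-D3(BJ)/def2-SVP in the gas phase was 8.3 kcal/mol too low.

Do C6-N8 and C6-O4 change together or one after the other? C6-N8 reaches half of its change at 38% of the stretch of the path in which the bonds change, and C6-O4 reaches half of its change at 39% of that stretch. C6-N8 and C6-O4 are about equally far along at the transition state. The sequence: the blind forecast that C6-N8 would change before C6-O4 along the path stays open: the calculation does not settle it. The forecast that the path would run in two stages does not hold: along the path the bonds change in one stage.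

What is left of C6-O4 at the far side of the stretch? The point at 98% of the stretch of the path in which the bonds change has an electronic energy at B3LYP-D3(BJ)/def2-SVP in the gas phase of 10.0 kcal/mol below the minimum at the reactant end of the path, with 1.44 Å for C6-N8 (bond order 0.96), 2.49 Å for C6-O4 (0.01).

At 98% of that stretch the path is not yet at its end: the energy there lies 14.9 kcal/mol above the minimum at the product end of the path. The step as a whole has a -24.9 kcal/mol reaction energy in electronic energy between the minima at the two ends of the path at B3LYP-D3(BJ)/def2-SVP in the gas phase.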